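`CCS[B:1](SCC)[CH2:3][C:2](C)=[O:6]`

Two ethylthio groups sit on the boron atom B1 of the reactant, and its third substituent is the methylene carbon C3, which is joined in turn to the carbonyl carbon C2 of a methyl ketone: `CCS[B:1](SCC)[CH2:3][C:2](C)=[O:6]>>CCS[B:1](SCC)[O:6][C:2](C)=[CH2:3]`. The step drawn here, read from left to right, is a 1,3-shift of boron from carbon to oxygen in an alpha-boryl ketone. The reactant is a ketone with a boryl group on its alpha carbon. B1 carries three substituents, the two sulfur atoms and C3, and has no bond to oxygen. C3 bears two hydrogen atoms, B1 and C2. C2 bears C3, the methyl group and the carbonyl oxygen O6, to which it is doubly bonded. O6 has no further substituent. The four atoms B1, C3, C2 and O6 are linked in that sequence as an open chain, with boron and oxygen at its two ends. Both sulfur atoms stay on B1, each ethyl group stays on its sulfur, and the methyl group stays on C2. No hydrogen atom changes place. Four bonds between the reacting atoms change. The bond B1-O6 forms and joins the two ends of the chain. The bond B1-C3 breaks. The bond C3-C2 rises to a double bond. The bond C2-O6 drops to a single bond. In the product, O6 bridges B1 and C2, B1 bears O6 and the two sulfur atoms, and C3 is a terminal methylene carbon. Both barriers count from the reactant at its lowest located minimum, at B3LYP-D3(BJ)/def2-SVP in the gas phase, with geometries and harmonic frequencies of that level; in this class one molecule passes through the saddle point. Added here is the change in zero-point energy, the energy that a molecule's vibrations keep even at absolute zero. A correction of -1.7 kcal/mol leads from 25.9 kcal/mol in electronic energy to 24.2 kcal/mol with zero-point energy. 59 reactions of the class are counted: their median correction is -0.8 kcal/mol, and four of five run from -2.0 kcal/mol to -0.1 kcal/mol. A margin of 1.2 kcal/mol around the electronic barrier less 0.8 kcal/mol took in at least four in five of these reactions: keep it for a further reaction. 25.9 kcal/mol less 0.8 kcal/mol leaves 25.1 kcal/mol; computed: 24.2 kcal/mol; the gap, 0.9 kcal/mol, lies inside the margin.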